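The starting molecule `CO[CH:3]1[N:9](C)[C:5](=O)[CH2:6]1` is a ring of four atoms: C3, N9, C5 and C6. C3 carries a methoxy group, N9 carries a methyl group, C5 is the carbonyl carbon, and C6 is a plain methylene group that sits between C5 and C3. The nitrogen is thus joined on one side to the carbonyl carbon and on the other side to the carbon that bears the methoxy oxygen.

The products are `C[N:9]=[C:5]=O` and `CO[CH:3]=[CH2:6]`. Reading the drawings side by side, the ring is divided across two opposite edges. C3-N9 breaks, and C6-C5 breaks. The two remaining edges stay in the fragments: C3-C6 rises to a double bond in the methoxy-bearing alkene, and N9-C5 rises to a double bond in the fragment that keeps the methyl group and the carbonyl oxygen. All four reacting atoms belong to the one ring, so the transition state is itself a ring of four atoms.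

Three questions are open. Do the two ring bonds part at one pace, or one after the other? Where on the path does the transition state lie? How high is the barrier?

To follow the path, two conventions are needed. For the energies, the level is B3LYP-D3(BJ)/def2-SVP in the gas phase and the energies are given in electronic energy, unless something else is named; a barrier is counted from the minimum at the reactant end of the path. For the bonds, the bond orders are of Wiberg's kind, in the IAO basis.

The place to look is the pair of ring edges that must go, one beside the methoxy-bearing carbon and one beside the carbonyl carbon. The calculation finds that at 26% of the stretch of the path in which the bonds change the electronic energy at B3LYP-D3(BJ)/def2-SVP in the gas phase is 32.8 kcal/mol above the minimum at the reactant end of the path, with C6-C5 at 1.54 Å (bond order 0.89), C3-N9 at 2.01 Å (0.57).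

What has become of the carbon-carbon edge once the path has run on toward the product end? The same two distances are the thing to watch, now with the eye on the methylene carbon and its carbonyl neighbour. The calculation finds that at 76% of that stretch the energy is 41.2 kcal/mol, with C6-C5 at 1.94 Å (bond order 0.39), C3-N9 at 2.67 Å (0.03).

That leaves the sequence to be put in words. As for the two breaking bonds, along the path C6-C5 lags behind C3-N9. Does the path then pause between them? According to the calculation, the path has a single stage.

Where is the top of the energy profile between these two points? The calculation finds that the transition state lies at 63% of the stretch of the path in which the bonds change.

How high is that top? For the opening of the ring the calculation gives a barrier of 43.2 kcal/mol in electronic energy above the minimum at the reactant end of the path at B3LYP-D3(BJ)/def2-SVP in the gas phase. On the same geometries, a second functional with a bigger basis gives a barrier of 46.5 kcal/mol in electronic energy above the minimum at the reactant end of the path at ωB97M-V/def2-TZVP//B3LYP-D3(BJ)/def2-SVP in the gas phase.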